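In `C[C:10](=[CH:3][CH-:4][N+:8](c1ccncc1)=[CH2:9])[CH3:6]>>C[C:10](/[CH:3]=[CH:4]\[N:8](c1ccncc1)[CH3:9])=[CH2:6]`, the hydrogen H6 sits on C6, a methyl carbon bonded to C10, and C10 bears a second methyl group. The receiving carbon C9 is the methylene end at N8, and N8 also bears a pyridine ring, joined through the ring carbon opposite the ring nitrogen.

The step drawn here, read from left to right, is a [1,6] shift of hydrogen from a methyl group, cis to the dipole on the far carbon of the vinyl group, to the methylene end of a vinyl azomethine ylide, giving an N-methyl-1-aminodiene.

What is the molecule on the left? `[CH2:9]=[N+:8]([CH-:4][CH:3]=[C:10](C)[CH3:6])c1ccncc1` is neutral overall and carries two formal charges: plus on N8 and minus on C4. Outside the pyridine ring its double bonds are N8-C9 and C10-C3, and the negatively charged C4 links these two units.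

And the molecule on the right? `[CH2:6]=[C:10](C)/[CH:3]=[CH:4]\[N:8]([CH3:9])c1ccncc1` carries no formal charges. C9 is now a methyl group on N8, and C6 is now a methylene end on C10.

Which bonds are new, and which are gone? H6-C9 forms and H6-C6 breaks. The other changes as drawn lie along the carbon chain and at the nitrogen: C6-C10 rises to a double bond, C10-C3 drops to a single bond, C3-C4 rises to a double bond, and N8-C9 drops to a single bond.

The two reaction energies told here are taken between the reactant and the product, each at its lowest located minimum, as the product side's energy less the reactant side's; everything here is at B3LYP-D3(BJ)/def2-SVP in the gas phase, the geometries and harmonic frequencies too; in this class one molecule becomes another; each species counts as an ideal gas at 1 atm, 298.15 K; what is called the entropy term is minus the temperature times the change of entropy: plus where entropy is lost, minus where it is gained. For this step the calculation gives a reaction energy of -27.8 kcal/mol in electronic energy and of -25.3 kcal/mol in free energy: its correction is +2.5 kcal/mol. The number of molecules stays the same, so translation and nearly all rotation carry over: the entropy term alone comes to +1.1 kcal/mol; the remaining +1.4 kcal/mol of the correction comes from zero-point energy and thermal enthalpy.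

Whatever the class, over 17,607 computed steps in which one molecule becomes another, the largest with 26 non-hydrogen atoms, the median correction is +0.1 kcal/mol, four in five from -1.6 kcal/mol to +3.1 kcal/mol; a step of an unknown class can go by the rule by the count of molecules: its electronic reaction energy alone, with a margin of 3.0 kcal/mol. Narrowed to this class (127 counted steps) the median correction is +1.4 kcal/mol and four in five fall between +0.3 kcal/mol and +2.5 kcal/mol; the step told here stands at the upper end of that range. The class's own rule puts the reaction energy in free energy of a further step of the class at its electronic reaction energy plus 1.4 kcal/mol, margin 1.1 kcal/mol, and at least four in five of the counted corrections lie that near the median; what the margin covers is the correction's spread, not the error of a reaction energy; this class's margin exceeds half of its median correction (1.1 kcal/mol against 1.4 kcal/mol): four in five counted steps are corrected the same way, by anything from +0.3 kcal/mol to +2.5 kcal/mol, so the class's rule gives the sign rather than the amount.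

Worked on this step, the rule by the count of molecules keeps -27.8 kcal/mol; the calculation has -25.3 kcal/mol; the two lie 2.5 kcal/mol apart, inside the count's margin of 3.0 kcal/mol. With the class's median instead, -27.8 kcal/mol plus 1.4 kcal/mol makes -26.4 kcal/mol, 1.1 kcal/mol away from the computed -25.3 kcal/mol, inside the class's margin of 1.1 kcal/mol; of the two the class's rule lands nearer.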